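`C[N+:1](=[CH2:5])[CH2-:6].FC(F)(F)[C:8]1=[CH:7]CCC1`

Five atoms make up the ring in which the bonds change: N1, C5 and C6 in one molecule, C7 and C8 in the other. The reaction of the trifluoromethyl member is drawn as `C[N+:1](=[CH2:5])[CH2-:6].FC(F)(F)[C:8]1=[CH:7]CCC1>>C[N:1]1[CH2:5][C@:8]2(C(F)(F)F)CCC[C@@H:7]2[CH2:6]1`. In `[CH2:5]=[N+:1]([CH2-:6])C`, C5 is joined to N1 by a double bond, and C6, a methylene end, carries the formal negative charge, with the positive charge on N1. The other molecule is `FC(F)(F)[C:8]1=[CH:7]CCC1`, whose double bond joins C8 and C7 within a ring of five carbons. Two bonds form, C5-C8 and C6-C7. C5-N1 drops to a single bond, and C8-C7 drops to a single bond.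

What is changed? In the second member, `FC(F)[C:8]1=[CH:7]CCC1`, the group on C8 is difluoromethyl in place of trifluoromethyl: a hydrogen stands where one fluorine stood. The group sits on C8, an atom that gains a bond. What happens to the barrier, and what happens to each new bond at the transition state?

The barrier comes first. Here the level is ωB97M-V/def2-TZVP//B3LYP-D3(BJ)/def2-SVP in the gas phase, energies are told in electronic energy and a barrier is measured from the separated molecules, save where something else is named. As computed, from the trifluoromethyl member to the difluoromethyl member the barrier in electronic energy above the separated molecules at ωB97M-V/def2-TZVP//B3LYP-D3(BJ)/def2-SVP in the gas phase goes up by 2.3 kcal/mol, from -2.4 kcal/mol to -0.1 kcal/mol.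

How long is the bond that C8 is making at the transition state of each member? In the optimised structures, C5-C8 at the transition state of the trifluoromethyl member, 2.63 Å, is longer than that bond at the transition state of the difluoromethyl member, 2.56 Å.

Then comes C6-C7, the new bond at C7, and with it the evenness of the two bonds. Bond orders are Wiberg bond orders in the IAO basis, at B3LYP-D3(BJ)/def2-SVP. The two members are about the same in the C6-C7 distance and the synchronicity, all at the transition state. Each member also has its own pair of distances: C5-C8 at the transition state of the trifluoromethyl member, 2.63 Å, is longer than C6-C7, 2.50 Å, and C6-C7 at the transition state of the difluoromethyl member, 2.50 Å, is shorter than C5-C8, 2.56 Å.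

Which new bond has come further in each member? At the transition state of the trifluoromethyl member, C6-C7 and C5-C8 are about equally far along, and C6-C7 and C5-C8 are about equally far along at the transition state of the difluoromethyl member. How far have the two come on average? The two forming bonds have made 17% of their change in bond order on average at the transition state of the trifluoromethyl member, and the two forming bonds have made 22% of their change in bond order on average at the transition state of the difluoromethyl member. As for the place of this point on the path, the transition state is early in both members.

Where does the step end? Both new bonds are closed in `CN1C[C@H]2CCC[C@@]2(C(F)(F)F)C1` and in `CN1C[C@H]2CCC[C@@]2(C(F)F)C1`. In the calculation, the reaction energy in electronic energy between the separate, relaxed molecules of the two sides at ωB97M-V/def2-TZVP//B3LYP-D3(BJ)/def2-SVP in the gas phase for the trifluoromethyl member, -78.5 kcal/mol, and that for the difluoromethyl member, -77.9 kcal/mol, are about the same.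

Does the C5-C8 distance at the transition state go along with the barrier here?

In this pair the lower barrier in electronic energy above the separated molecules at ωB97M-V/def2-TZVP//B3LYP-D3(BJ)/def2-SVP in the gas phase goes with the longer C5-C8 distance at the transition state.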